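Start with the drawing and trust nothing else yet: `CO[C:5]([CH:4]=[CH2:6])=[CH2:1].N#Cc1cccc([CH:8]=[O:2])c1>>CO[C:5]1=[CH:4][CH2:6][O:2][C@@H:8](c2cccc(C#N)c2)[CH2:1]1`. The methoxy group sits on C5 there. In the bromo member, `[CH2:6]=[CH:4][C:5](=[CH2:1])Br`, a bromine sits on that same carbon, and the aldehyde with its cyano group stays as drawn. Nothing else differs. What can be said of the bonds from the structures alone? C1-C8 forms and C6-O2 forms, and a ring of six atoms closes. C1-C5 drops to a single bond, C4-C6 drops to a single bond, C8-O2 drops to a single bond, and C5-C4 rises to a double bond. The varied group therefore stands on neither of the new bonds: C5 lies next to C1, one of the two diene carbons that receive a new partner.

What should such a swap do? The forecaster reasoned that the methoxy oxygen would push electron density onto C1 for its attack on C8. Bromine was expected to be a poorer donor and to leave the diene behaving much like the unsubstituted parent. The forecaster concluded that the methoxy member should have the lower barrier, and it expected a gap of a definite size.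

What follows is electronic energy at ωB97M-V/def2-TZVP on geometries from B3LYP-D3(BJ)/def2-SVP in the gas phase, with each barrier counted from the separated molecules, wherever nothing else is named. On the direction of the effect, the blind forecast that the methoxy member would have the lower barrier holds: the barrier in electronic energy above the separated molecules at ωB97M-V/def2-TZVP//B3LYP-D3(BJ)/def2-SVP in the gas phase for the bromo member, 22.4 kcal/mol, is higher than that for the methoxy member, 20.3 kcal/mol. As to its size, the blind forecast of 5.0 kcal/mol for the gap by which the methoxy member would lie below the other, both barriers taken in electronic energy above the separated molecules at ωB97M-V/def2-TZVP//B3LYP-D3(BJ)/def2-SVP in the gas phase, came out 2.9 kcal/mol too large. In the calculation, the barrier in electronic energy above the separated molecules at ωB97M-V/def2-TZVP//B3LYP-D3(BJ)/def2-SVP in the gas phase of the methoxy member lies 2.1 kcal/mol below that of the bromo member.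

One energy gap leaves open what the atoms are doing, and a sceptic wants to see each transition state. The group stands on C5, next to C1. The bond to ask about next is C1-C8. In the optimised structures, C1-C8 at the transition state of the methoxy member, 1.99 Å, is shorter than that bond at the transition state of the bromo member, 2.08 Å. What, then, of the bond at the other end of the chain? Here C6-O2 at the transition state of the bromo member, 1.96 Å, is shorter than that bond at the transition state of the methoxy member, 2.05 Å.

A length is one measure of a bond, and its order is another. The bond orders are of Wiberg's kind, in the IAO basis, at B3LYP-D3(BJ)/def2-SVP. How far have the two forming bonds come? By that measure, the mean share of their change in bond order that the two forming bonds have made at the transition state of the bromo member, 43%, and that at the transition state of the methoxy member, 44%, are about the same. Which of the two is further along in the methoxy member? The answer is plain: at the transition state of the methoxy member, C1-C8 is further along than C6-O2. How evenly do the two bonds change? Here the synchronicity at the transition state of the bromo member, 0.95, is larger than that at the transition state of the methoxy member, 0.81. And where on the path do these saddle points stand? For this pair, the transition state is central in both members.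

Where does the step end? On the product side, the reaction energy in electronic energy between the separate, relaxed molecules of the two sides at ωB97M-V/def2-TZVP//B3LYP-D3(BJ)/def2-SVP in the gas phase for the bromo member, -26.6 kcal/mol, and that for the methoxy member, -26.1 kcal/mol, are about the same. Does the ordering of the barriers depend on the level used? At the level of the geometries, the barrier in electronic energy above the separated molecules at B3LYP-D3(BJ)/def2-SVP in the gas phase for the bromo member, 16.9 kcal/mol, is higher than that for the methoxy member, 15.4 kcal/mol.

Does the C1-C8 distance at the transition state go along with the barrier here?

In this pair the lower barrier in electronic energy above the separated molecules at ωB97M-V/def2-TZVP//B3LYP-D3(BJ)/def2-SVP in the gas phase goes with the shorter C1-C8 distance at the transition state.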